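`FC(F)(F)[C:9]#[N+:5][O-:8].[CH2:4]=[S:2]>>FC(F)(F)[C:9]1=[N:5][O:8][CH2:4][S:2]1`

`[CH:9]#[N+:5][O-:8].[CH2:4]=[S:2]>>[CH:9]1=[N:5][O:8][CH2:4][S:2]1`

Taken from left to right as drawn, the one reaction is a 1,3-dipolar cycloaddition of a nitrile oxide to a thiocarbonyl group and so is the other.

The one change between the two drawings is the group on C9: a trifluoromethyl group in the trifluoromethyl member, a hydrogen atom in the hydrogen member. On the left-hand side of each reaction stand two separate molecules: a nitrile oxide, with C9 triple-bonded to N5, a formal plus charge on N5 and a formal minus charge on O8, and a thiocarbonyl compound, with C4 double-bonded to S2. On the right-hand side stands one molecule, a five-membered ring running C9, N5, O8, C4, S2, with no formal charges. In both members the right-hand side has two new bonds, C9-S2 and O8-C4. No bond is gone outright: C9-N5 drops to a double bond and S2-C4 drops to a single bond. On the left-hand side the changed group sits on an atom whose bonds change, the end carbon of the nitrile oxide; on the right-hand side it sits on that same atom, now the ring carbon between N5 and S2.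

Right-hand side less left-hand side, taken between the separate, relaxed molecules of the two sides: that is either member's reaction energy; only the kind of energy changes; level and medium stay B3LYP-D3(BJ)/def2-SVP and the gas phase; a difference of 1.0 kcal/mol or less is too close to call; above that, the lower reaction energy is the more negative or less positive one; structures are not part of the comparison: reactants and products are those of B3LYP-D3(BJ)/def2-SVP, and so are the harmonic frequencies; each free energy is that of ideal gases at 1 atm and 298.15 K; a product that is one molecule has less free motion than the two reactants had, and only the free energy counts that loss of entropy.

In electronic energy the trifluoromethyl member shows a reaction energy of -46.1 kcal/mol, the hydrogen member one of -43.0 kcal/mol: a difference of 3.1 kcal/mol, and the trifluoromethyl member lies lower.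

Taken in free energy, the reaction energy is -29.1 kcal/mol in the trifluoromethyl member's case and -27.4 kcal/mol in the hydrogen member's: a difference of 1.7 kcal/mol, and the trifluoromethyl member lies lower.

On paper, the hydrogen member's reaction forwards and the trifluoromethyl member's backwards add up to an exchange, whose energy is the hydrogen member's reaction energy less the trifluoromethyl member's.

The trifluoromethyl member's reaction energy shifts by +17.0 kcal/mol between electronic energy and free energy; the hydrogen member's shifts by +15.6 kcal/mol; that takes the difference from +3.1 kcal/mol to +1.7 kcal/mol: a change of 1.4 kcal/mol.

From 59 reactions of this class 83 pairs were formed and counted: the median sizes are 16.4 kcal/mol for the shift of a reaction energy and 0.8 kcal/mol for the change of a difference; in eight pairs out of ten the change stays at 1.0 kcal/mol or less; a lower member is named in electronic energy in 55 pairs; in free energy that member stays lower in 53, gives way in none, and the call is too close in 2; this pair was itself counted.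

Given a further pair from this class, take the difference in free energy to be its value in electronic energy: within 1.0 kcal/mol of that value eight times out of ten; of the 55 ranked pairs the ranking survives in 53; one reaction energy alone shifts by 16.4 kcal/mol in the median, at least double the 0.8 kcal/mol of a difference; the 1.0 kcal/mol reflects how the differences scatter, not how accurate the harmonic treatment is.

This pair: a change of 1.4 kcal/mol in the difference, outside the 1.0 kcal/mol that covers eight pairs in ten; in electronic energy as in free energy, the lower reaction energy belongs to the trifluoromethyl member.

How often such an estimate holds was counted on some computed cases of the class; for further cases it may hold less often.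

On the same geometries the more reliable ωB97M-V/def2-TZVP gives electronic reaction energies of -54.5 kcal/mol for the trifluoromethyl member and -49.9 kcal/mol for the hydrogen member.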